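Two new bonds have to be made in the step `Cl/[C:5](=[CH:6]\CCC[CH:1]=[CH2:3])[CH:8]=[CH2:4]>>Cl[C:5]1=[CH:8][CH2:4][CH2:3][C@@H:1]2CCC[C@H:6]21`: C6-C1 and C4-C3. Around them, C6-C5, C8-C4 and C1-C3 each drop to a single bond, and C5-C8 rises to a double bond. Three methylene groups link C6 to C1, and the chlorine stays on C5.

The step drawn here, read from left to right, is an intramolecular Diels-Alder reaction.

What does the drawn product hold? Its skeleton is a six-membered ring fused to a five-membered ring, and the chlorine is carried on the one double bond of the six-membered ring.

Which kind of ring fusion does the saddle point between these two structures have? In the calculation it is trans.

How high does the path climb to reach that saddle point? A number for this needs its terms stated: the level is ωB97M-V/def2-TZVP//B3LYP-D3(BJ)/def2-SVP in the gas phase, the energies are given in electronic energy and a barrier is counted from the reactant at its lowest located minimum, unless something else is named. The climb from the open chain to the saddle point is a barrier that comes to 27.4 kcal/mol above the reactant at its lowest located minimum, in electronic energy at ωB97M-V/def2-TZVP//B3LYP-D3(BJ)/def2-SVP in the gas phase.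

How much does that figure depend on the method behind the energy? The structures can stay as they are while the method changes, and on the geometries optimised at B3LYP-D3(BJ)/def2-SVP, the saddle point's and those of the minima on both sides, the barrier in electronic energy above the reactant at its lowest located minimum in the gas phase comes to 23.6 kcal/mol at B3LYP-D3(BJ)/def2-SVP, 26.7 kcal/mol at B3LYP/6-31G(d), 22.5 kcal/mol at B3LYP-D3(BJ)/6-31G(d), 28.3 kcal/mol at ωB97X-D/def2-TZVP and 27.4 kcal/mol at ωB97M-V/def2-TZVP.

What does each method do relative to the one that produced the geometries? One comparison runs as follows in the calculation: set against B3LYP-D3(BJ)/def2-SVP, B3LYP/6-31G(d)//B3LYP-D3(BJ)/def2-SVP raises the barrier, counted from the reactant at its lowest located minimum, by 3.1 kcal/mol; both barriers are in electronic energy in the gas phase. The second one concerns the same small basis with a correction added: set against B3LYP-D3(BJ)/def2-SVP, B3LYP-D3(BJ)/6-31G(d)//B3LYP-D3(BJ)/def2-SVP lowers the barrier, counted from the reactant at its lowest located minimum, by 1.1 kcal/mol; both barriers are in electronic energy in the gas phase. The third comparison brings in a different functional: set against B3LYP-D3(BJ)/def2-SVP, ωB97X-D/def2-TZVP//B3LYP-D3(BJ)/def2-SVP raises the barrier, counted from the reactant at its lowest located minimum, by 4.7 kcal/mol; both barriers are in electronic energy in the gas phase.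

Does a surrounding medium move the barrier? Four continuum treatments address this question. With the first, the barrier, counted from the reactant at its lowest located minimum, moves by 0.0 kcal/mol on the way from the gas phase into a conductor-like polarizable continuum model of acetonitrile, at B3LYP-D3(BJ)/def2-SVP, in electronic energy: the two values count as about the same. With the second, the barrier, counted from the reactant at its lowest located minimum, moves by 0.6 kcal/mol on the way from the gas phase into the SMD (solvation model based on density) continuum model of acetonitrile, at B3LYP-D3(BJ)/def2-SVP, in electronic energy: the two values count as about the same. With the third, the barrier, counted from the reactant at its lowest located minimum, moves by 0.0 kcal/mol on the way from the gas phase into a conductor-like polarizable continuum model of toluene, at B3LYP-D3(BJ)/def2-SVP, in electronic energy: the two values count as about the same. With the fourth, the barrier, counted from the reactant at its lowest located minimum, moves by 0.4 kcal/mol on the way from the gas phase into the SMD (solvation model based on density) continuum model of toluene, at B3LYP-D3(BJ)/def2-SVP, in electronic energy: the two values count as about the same.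

Where does the step lead, once both new bonds stand in the fused product?

The step shows a reaction energy that comes to -35.8 kcal/mol between the minima at the two ends of the path, in electronic energy at B3LYP-D3(BJ)/def2-SVP in the gas phase.

It also shows a reaction energy that comes to -39.3 kcal/mol between the minima at the two ends of the path, in electronic energy at ωB97M-V/def2-TZVP//B3LYP-D3(BJ)/def2-SVP in the gas phase.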